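In `CO[B:4](OC)[CH2:7][C:8](c1ccc(Cl)cc1)=[O:3]>>CO[B:4](OC)[O:3][C:8](c1ccc(Cl)cc1)=[CH2:7]`, B4-O3 has to form and B4-C7 has to break. The step drawn here, read from left to right, is a 1,3-shift of boron from carbon to oxygen in an alpha-boryl ketone.

What is the starting molecule? It is a neutral ketone, `CO[B:4]([CH2:7][C:8](=[O:3])c1ccc(Cl)cc1)OC`, with a single boron atom. B4 carries two methoxy groups, and its third bond goes to C7. C7 is a methylene carbon with two hydrogens, and it stands between B4 and the carbonyl carbon C8. C8 holds O3 by a double bond and also carries a benzene ring, which has a chlorine atom para to C8. The reacting atoms form an open chain: B4, C7, C8, O3, with boron at one end and oxygen at the other.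

Which other bonds change? Two bonds between the reacting atoms stay in place and change their order. C7-C8 rises to a double bond. C8-O3 drops to a single bond.

Which groups stay where they are? The two methoxy groups remain on B4, and the chlorinated ring remains on C8. The two hydrogens remain on C7. None of these groups takes part in a bond change as drawn.

What is new in the product? The product is `[CH2:7]=[C:8]([O:3][B:4](OC)OC)c1ccc(Cl)cc1`, also neutral. B4 now bears three oxygen atoms and no carbon. O3 links B4 to C8. C7 has become a methylene end, and C8 bears the chlorinated ring, O3 and C7.

Geometries from B3LYP-D3(BJ)/def2-SVP; on them electronic energies in the gas phase, barriers from the reactant at its lowest located minimum.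

This step's barrier is 27.6 kcal/mol at B3LYP-D3(BJ)/def2-SVP and 25.6 kcal/mol at ωB97M-V/def2-TZVP: it moves by -2.0 kcal/mol. For that change the class's median is -1.8 kcal/mol over 41 steps computed alike; eight of ten lie between -2.7 kcal/mol and -0.8 kcal/mol; this step lies inside that span. Add the class's median to a barrier at B3LYP-D3(BJ)/def2-SVP: in eight of ten or more of these steps the sum lay within 1.0 kcal/mol of the barrier at ωB97M-V/def2-TZVP; on a next step of the class allow for as much. For this step too the sum came within the allowance: 25.8 kcal/mol, 0.2 kcal/mol from its barrier at ωB97M-V/def2-TZVP; taken as it is, the barrier at B3LYP-D3(BJ)/def2-SVP misses that at ωB97M-V/def2-TZVP by 2.0 kcal/mol; this step is one of the 41 steps counted.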